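I begin at the reactant end of the path, with two separate molecules and every bond as drawn. The reaction as drawn is `Clc1ccccc1[C:2]#[N+:6][O-:1].C[C:5]#[C:8]Br>>C[c:5]1[o:1][n:6][c:2](-c2ccccc2Cl)[c:8]1Br`. As drawn, from left to right, this step is a 1,3-dipolar cycloaddition of a nitrile oxide to an alkyne.

I take the left partner. A benzene ring carries a chlorine, and the neighbouring ring carbon carries C2. C2 is triple-bonded to N6. N6 bears the formal plus charge and is bonded to O1, which bears the formal minus charge. That gives me a chain of three atoms with C2 and O1 as its two ends.

Now the right partner. C5 and C8 are joined by a triple bond. C5 carries a methyl group and C8 carries a bromine. At this end of the path, C2 and C8 share no bond, and O1 and C5 share no bond.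

I read the other side of the arrow. The product holds a five-membered ring. Walking round it, I pass C5, O1, N6, C2 and C8, then return to C5. The methyl group stays on C5, the bromine stays on C8, and the chlorophenyl ring stays on C2. The product carries no formal charges. I commit to the atom mapping: C2 meets C8, and O1 meets C5. Two bonds form, C2-C8 and O1-C5. No bond is drawn as breaking.

I want to follow those two new bonds along the path. Energies come in next, and I fix the terms for them: unless something else is named, an energy here is an electronic energy at B3LYP-D3(BJ)/def2-SVP in the gas phase and a barrier is counted from the complex of the two partners. For the bonds themselves, charges are IAO charges and bond orders are Wiberg bond orders in the IAO basis. I note the shape of the saddle point in the calculation: the reacting atoms form a ring of five atoms. The path runs in one stage.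

Where does the transition state lie? 23% of the stretch of the path in which the bonds change lies before the transition state.

Next I look at the pairs C2 with C8 and O1 with C5. At 24% of the stretch of the path in which the bonds change, the electronic energy at B3LYP-D3(BJ)/def2-SVP in the gas phase is 19.9 kcal/mol above the complex of the two partners, with C2-C8 at 2.25 Å (bond order 0.26), O1-C5 at 2.31 Å (0.20).

How high is the barrier? The climb comes out as a barrier of 19.9 kcal/mol in electronic energy above the complex of the two partners at B3LYP-D3(BJ)/def2-SVP in the gas phase. Beside it stands a barrier of 21.2 kcal/mol in electronic energy above the complex of the two partners at ωB97M-V/def2-TZVP//B3LYP-D3(BJ)/def2-SVP in the gas phase.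

Is the transition state early or late? At the transition state the two forming bonds stand, on average, at 18% of their change in bond order; under 40% counts as early and over 60% as late, so it is early; the per cent of the stretch measures something else, the place on the way.

I walk on down the stretch and keep my eyes on C2-C8 and O1-C5. At 98% of the stretch of the path in which the bonds change, the electronic energy at B3LYP-D3(BJ)/def2-SVP in the gas phase is 57.9 kcal/mol below the complex of the two partners, with C2-C8 at 1.48 Å (bond order 1.16), O1-C5 at 1.46 Å (1.04). At 98% of that stretch the path is not yet at its end: the energy there lies 15.2 kcal/mol above the minimum at the product end of the path. The calculation gives a reaction energy of -73.1 kcal/mol in electronic energy between the minima at the two ends of the path at B3LYP-D3(BJ)/def2-SVP in the gas phase.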